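`Clc1ccccc1/[CH:9]=[CH:2]/[CH2:4][O:5][C:1]#[N:8]`

N8-C9 forms, joining the nitrogen of the cyano group to the alkene carbon that bears the aryl ring, and O5-C4 breaks, parting the oxygen from the methylene carbon. In the same step, C2-C9 drops to a single bond, C4-C2 rises to a double bond, C1-O5 rises to a double bond, and N8-C1 drops from a triple to a double bond. The reactant is `N#COC/C=C/c1ccccc1Cl`, with its reacting atoms labelled in `Clc1ccccc1/[CH:9]=[CH:2]/[CH2:4][O:5][C:1]#[N:8]`. Its chain of three carbons runs from the methylene carbon C4 through C2 to C9. C4 carries two hydrogens and is bonded to O5, and O5 carries the cyano group, in which C1 is triply bonded to N8. C2 and C9 each carry one hydrogen. C9 also carries a benzene ring with a chlorine atom ortho to the chain. Across the double bond, this ring and C4 stand trans. At the transition state, the reacting atoms C9, C2, C4, O5, C1 and N8 form a ring of six atoms, and the chlorophenyl group is attached to that ring at C9. The product is `C=C[C@@H](N=C=O)c1ccccc1Cl`, labelled `Clc1ccccc1[C@H:9]([N:8]=[C:1]=[O:5])[CH:2]=[CH2:4]`. C9 is now a saturated carbon bearing four different groups: a hydrogen, the chlorophenyl ring, N8 and C2. It is therefore a stereocentre, drawn with one configuration. The atoms N8, C1 and O5 make up the isocyanate group, attached through N8, with O5 at its terminus. C2 and C4 make up a vinyl group on C9, with C4 as its methylene end. The chlorine stays on the same ring carbon, and the ring stays on C9.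

This reaction's class has a card, which rests on 46 reactions of our own computing; each is, as drawn, a [3,3]-sigmatropic rearrangement of an allylic cyanate or thiocyanate to an isocyanate or isothiocyanate, and has a path that joins its two ends; all of them vary in the (E) group on the end carbon of the allyl part of the cyanate. A barrier counts from the minimum at the reactant end of the path; all energies are electronic, at ωB97M-V/def2-TZVP//B3LYP-D3(BJ)/def2-SVP in the gas phase. Eight of ten barriers of the card lie between 13.1 kcal/mol and 19.0 kcal/mol; the median is 18.0 kcal/mol. Tried on its own members, each left out in turn, the median of the others misses the calculated barrier by 1.6 kcal/mol on the mean; 76% of these estimates lie within two kcal/mol. This reaction's own estimate, made without it, is 18.0 kcal/mol. The barrier from the calculation itself is 18.4 kcal/mol. This barrier lies inside the span in which eight of ten of the card's barriers lie. The estimate is 0.4 kcal/mol too low; this miss is smaller than the card's mean error, 1.6 kcal/mol. At the saddle point, for N8-C9 the card's middle eight tenths run from 2.42 Å to 2.59 Å, the card's estimate is 2.49 Å, the calculated length 2.51 Å; for O5-C4 the card's middle eight tenths run from 2.03 Å to 2.10 Å, the card's estimate is 2.06 Å, the calculated length 2.08 Å. The saddle point is early, judged by how far the bond changes have come.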